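What sits at the reacting atoms as drawn? The reactant is `C[C:5]#[N+:2][N-:3][C:9](c1ccc(Br)cc1)=[O:6]`. C5 carries a methyl group and is joined to N2 by a triple bond. C9 carries a phenyl ring with a bromine para to C9, and it also carries the carbonyl oxygen O6. Between these two carbons lie N2, with a formal positive charge, and N3, with a formal negative charge. The product is `C[c:5]1[n:2][n:3][c:9](-c2ccc(Br)cc2)[o:6]1`, and it has no formal charges.

The step drawn here, read from left to right, is a ring closure of an N-acyl nitrile imine to a 1,3,4-oxadiazole.

Which bond is new on the product side? Read from C5 along the reactant, the chain runs through N2, N3 and C9 to O6, so its two ends are C5 and O6. C5-O6 closes, and O6 is bonded to the carbon that bears the methyl group. The product holds a five-membered ring of one oxygen, two nitrogens and two carbons.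

Which bonds are gone? No link between two atoms is lost outright. What differs between the two sides is the order of three drawn bonds. C5-N2, a triple bond in the reactant, is a double bond in the product. N3-C9 rises to a double bond. C9-O6 drops to a single bond.

All energies are electronic energies in the gas phase; one set of geometries, optimised at B3LYP-D3(BJ)/def2-SVP, serves both levels; reaction energies are differences between the reactant and the product, each at its lowest located minimum. The reaction energy of this step is -30.8 kcal/mol at B3LYP/def2-SVP, -31.4 kcal/mol at B3LYP-D3(BJ)/def2-SVP: the reaction energy shifts by -0.6 kcal/mol. Among the 134 steps counted for this class, the shift has a median of -0.9 kcal/mol, eight of ten from -1.0 kcal/mol to -0.5 kcal/mol; among those counted, this step lies inside that span. For a further step in this class, the reaction energy at B3LYP-D3(BJ)/def2-SVP is estimated as the one at B3LYP/def2-SVP less 0.9 kcal/mol; 0.4 kcal/mol is the margin, as far as that span reaches from the median; the margin is on the shift between the two levels alone, not on how accurate either level is. For this step the rule yields -30.8 kcal/mol less 0.9 kcal/mol, that is -31.7 kcal/mol, against -31.4 kcal/mol at B3LYP-D3(BJ)/def2-SVP; the two values lie 0.3 kcal/mol apart, inside the margin. On the same geometries the more reliable ωB97M-V/def2-TZVP gives this step a reaction energy of -39.5 kcal/mol.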